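Two molecules are drawn, and before any energy comes the plain question of what sits where. The diene is `CO[C:4]1=[CH:3]C[CH:6]=[CH:8]1`: a five-membered ring with double bonds C3=C4 and C6=C8. A methoxy group stands on C4, whose ring neighbours are C3 and C8, and a methylene group links C3 to C6. The two ends of the diene are therefore C3 and C6. The aldehyde is `C1COC([CH:7]=[O:9])O1`: C7 carries the double bond to O9 and also a dioxolane ring, a five-membered ring with two oxygens, attached through the carbon between those oxygens.

What has to be settled at the fork? Which end of the diene meets C7 and which meets O9, and whether the approach is endo or exo. On the meta paths two bonds form, C3-C7 and C6-O9, as in `CO[C:4]1=[CH:3]C[CH:6]=[CH:8]1.C1COC([CH:7]=[O:9])O1>>CO[C:4]1=[CH:8][C@@H:6]2C[C@H:3]1[C@H:7](C1OCCO1)[O:9]2`. On the para paths two bonds form as well, C6-C7 and C3-O9, as in the product `CO[C:4]1=[CH:8][C@@H:6]2C[C@H:3]1[O:9][C@H:7]2C1OCCO1`. On all four paths C7-O9 drops to a single bond, C3-C4 and C6-C8 drop to single bonds, and C4-C8 rises to a double bond. Each pair of new bonds comes under two names, endo and exo, and that gives the endo meta, exo para, endo para and exo meta paths.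

From the structures alone, what should one look for? The forecaster reasoned that the methoxy group on C4 would raise the electron density at C3. It thought that C3 would then be the most nucleophilic end of the diene. The forecaster pictured C7 as the electrophilic end of the aldehyde and O9 as its electron-rich end. The pairing of C3 with C7 and C6 with O9 should then be the best match. The para paths were expected to be a mismatch with a higher barrier for both endo and exo. The forecaster judged that the choice of bonds would count for more than the endo or exo arrangement. It reasoned that endo would lie somewhat below exo for both pairs of bonds, through attractive contact between the dioxolane ring and the diene. The forecaster expected that the barriers would rise from endo meta through exo meta and endo para to exo para.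

What follows is electronic energy at ωB97M-V/def2-TZVP on geometries from B3LYP-D3(BJ)/def2-SVP in the gas phase, with each barrier counted from the separated molecules, wherever nothing else is named. The blind forecast that the barriers would rise in the order the endo meta path, the exo meta path, the endo para path and the exo para path holds: in rising order of the barrier in electronic energy above the separated molecules at ωB97M-V/def2-TZVP//B3LYP-D3(BJ)/def2-SVP in the gas phase: the endo meta path, 8.6 kcal/mol; the exo meta path, 11.2 kcal/mol; the endo para path, 15.7 kcal/mol; the exo para path, 18.2 kcal/mol.

How wide is the gap within one pair of bonds? For the meta pair, the endo meta path is favoured over the exo meta path, of the paths computed. In the calculation, the barrier in electronic energy above the separated molecules at ωB97M-V/def2-TZVP//B3LYP-D3(BJ)/def2-SVP in the gas phase of the endo meta path lies 2.6 kcal/mol below that of the exo meta path. And with the endo name kept while the bonds change? The barrier in electronic energy above the separated molecules at ωB97M-V/def2-TZVP//B3LYP-D3(BJ)/def2-SVP in the gas phase of the endo meta path lies 7.1 kcal/mol below that of the endo para path. Across all four paths the barriers cover a range of 9.6 kcal/mol between the lowest and the highest value of the barrier in electronic energy above the separated molecules at ωB97M-V/def2-TZVP//B3LYP-D3(BJ)/def2-SVP in the gas phase in the series.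

Those are heights alone, and the geometry behind them is still to be seen. By bond order is meant the Wiberg bond order in the IAO basis, by charge the IAO charge, at B3LYP-D3(BJ)/def2-SVP. How far has each new bond come at its transition state, and do the two new bonds of a path keep pace? The calculation puts C3-C7 at 1.90 Å and C6-O9 at 2.31 Å at the transition state of the endo meta path. C3-C7 is further along than C6-O9 at the transition state of the endo meta path, and the transition state of the endo meta path is early. The para pair brings C6-C7 at 1.88 Å and C3-O9 at 2.20 Å at the transition state of the exo para path and C6-C7 at 1.93 Å and C3-O9 at 2.21 Å at the transition state of the endo para path. At the transition state of the exo para path, C3-O9 is less advanced than C6-C7, while C6-C7 is further along than C3-O9 at the transition state of the endo para path. The transition state of the exo para path is central, and the transition state of the endo para path is central. Back among the meta bonds stand C3-C7 at 1.84 Å and C6-O9 at 2.29 Å at the transition state of the exo meta path. At the transition state of the exo meta path, C6-O9 is less advanced than C3-C7, and the transition state of the exo meta path is central.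

Lengths describe the atoms and leave the electrons unseen. What of the oxygen of the aldehyde that gains a new bond to the ring on every path? In rising order of the charge on O9 at the transition state: the endo meta path, -0.55 e, and the exo meta path, -0.55 e, about the same; the exo para path, -0.51 e, and the endo para path, -0.50 e, about the same. Does the charge on O9 go along with the barrier here? Among the four paths, in every pair that differs in both, the lower barrier in electronic energy above the separated molecules at ωB97M-V/def2-TZVP//B3LYP-D3(BJ)/def2-SVP in the gas phase goes with the more negative charge on O9 at the transition state; in two further pairs the barrier differs though that charge does not. Now the products of the four paths. In rising order of the reaction energy in electronic energy between the separate, relaxed molecules of the two sides at ωB97M-V/def2-TZVP//B3LYP-D3(BJ)/def2-SVP in the gas phase: the endo meta path, -19.2 kcal/mol; the exo meta path, -18.0 kcal/mol; the endo para path, -16.9 kcal/mol, and the exo para path, -16.3 kcal/mol, about the same. Does the reaction energy go along with the barrier here? Among the four paths, in every pair that differs in both, the lower barrier in electronic energy above the separated molecules at ωB97M-V/def2-TZVP//B3LYP-D3(BJ)/def2-SVP in the gas phase goes with the lower reaction energy between the separate, relaxed molecules of the two sides; in one further pair the barrier differs though the reaction energy does not.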